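`N#[C:10][c:7]1c(O)nc(-c2c(cccc2)O)[cH:1][c:3]1-[c:8]1[c:4]([O:2]C)cc(c[cH:6]1)OC`

The part that moves is the bond C3-C8, which joins a pyridine ring bearing hydroxy, cyano and hydroxyphenyl groups to a benzene ring bearing methoxy groups. The molecule is drawn here: `N#[C:10][c:7]1c(O)nc(-c2c(cccc2)O)[cH:1][c:3]1-[c:8]1[c:4]([O:2]C)cc(c[cH:6]1)OC`. The hydroxy group sits on the pyridine carbon bonded to C7, the hydroxyphenyl group sits on the pyridine carbon bonded to C1, and the second methoxy group stands on the benzene carbon opposite C8. The step is the passage of two linked aromatic rings through a common plane. Around C3-C8, C1 bears a hydrogen, C7 bears a cyano group, C6 bears a hydrogen and C4 bears a methoxy group. Both energies and geometries are those of a neural network potential named OrbMol v2.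

The forecaster judged that the start was clearly twisted, for the cyano and methoxy groups could not both stay in the ring planes without strain, though neither was bulky. Conjugation between the rings argued against a fully perpendicular form, and a weak attraction between C10 and O2 seemed to help hold the twist. The requested passage looked the better of the flat forms, for the large groups did not meet each other, and C10 had only to squeeze past H6 and O2 past H1. The slim cyano group could bend away in plane, although the neighbouring hydroxy group buttressed it and limited that splay, while the methoxy group kept its methyl pointing away from the moving bond. The forecaster also pictured the rings bowing and the central bond stretching a little. Conjugation regained in the flat form seemed to offset part of the strain, and the barrier was judged modest.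

The potential approximates ωB97M-V in def2-TZVPD. The path runs from the first minimum through the transition state to the second minimum, and the drawing stays the same at both ends. At the transition state C7 faces C6 and C1 faces C4. At the transition state the angle between the two ring planes comes to 0°; it is about 50° in the first minimum and about 50° in the second minimum. For the twist at the start the forecast stood at 60°, about 10° too wide. The torsion C7-C3-C8-C4 is -179° at the saddle point. The contacts at the rim come next. At the saddle point, where C7 meets C6, C10···H6 is down to 2.08 Å. Where C1 passes C4, the nearest approach is H1···O2 at 1.94 Å. The central bond and the angle beside it complete the geometry. C3-C8 runs from 1.48 Å in the first minimum to 1.49 Å at the saddle point and to 1.48 Å in the second minimum. At the transition state the angle C3-C8-C6 comes to 120°; it is 121° in the first minimum and 121° in the second minimum. The energies come last. Energies are gas-phase electronic energy, measured from the first minimum. The passage carries a barrier of 8.1 kcal/mol. One starting conformer underlies the barrier. The guess for the barrier, 7.5 kcal/mol, proved 0.6 kcal/mol too low. The end lies at 0.2 kcal/mol against the start, which counts as level. The passage with C7 facing C4 was not computed.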